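In `[CH2:9]=[N+:6]([O-:3])C(C)(C)C` the nitrogen N6 carries a tert-butyl group, a double bond to the methylene carbon C9 and the oxygen O3, which bears the formal negative charge. In `[CH2:1]=[CH:5]C=O` a formyl group sits on C5, and C1 is the terminal methylene carbon of the double bond C5-C1. The step as drawn is `CC(C)(C)[N+:6](=[CH2:9])[O-:3].O=C[CH:5]=[CH2:1]>>CC(C)(C)[N:6]1[CH2:9][C@@H:5](C=O)[CH2:1][O:3]1`. As drawn, from left to right, this step is a 1,3-dipolar cycloaddition of a nitrone to an alkene. Two bonds form, C9-C5 and O3-C1, and a five-membered ring closes. C9-N6 drops to a single bond, and so does C5-C1. The transition state treated here is the exo one, with the formyl group s-trans to the double bond C5-C1.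

The forecaster reasoned that the aldehyde group would lower the empty orbital of the alkene. Such a partner should suit the high-lying filled orbital of the dipole, and the barrier should belong to the range of activated alkenes and not of plain ones. The forecaster reasoned that two pi bonds would be traded for two sigma bonds. Closing a ring in that exchange should be strongly downhill, while the lost conjugation between aldehyde and alkene should take back some of the gain.

Unless the sentence names something else, read every energy as electronic energy at ωB97M-V/def2-TZVP on geometries from B3LYP-D3(BJ)/def2-SVP in the gas phase and every barrier as measured from the separated molecules. The calculation gives an 8.3 kcal/mol barrier at ωB97M-V/def2-TZVP//B3LYP-D3(BJ)/def2-SVP in the gas phase, in electronic energy, above the separated molecules. On the height of the saddle point, the blind forecast of 12.0 kcal/mol for the barrier in electronic energy above the separated molecules at ωB97M-V/def2-TZVP//B3LYP-D3(BJ)/def2-SVP in the gas phase turned out 3.7 kcal/mol too high.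

With zero-point energy the same saddle point stands at a 10.2 kcal/mol barrier at ωB97M-V/def2-TZVP//B3LYP-D3(BJ)/def2-SVP in the gas phase, in electronic energy with zero-point energy, above the separated molecules. Next comes a 9.4 kcal/mol barrier at ωB97M-V/def2-TZVP//B3LYP-D3(BJ)/def2-SVP in the gas phase, in enthalpy, above the separated molecules. Free energy brings a 23.0 kcal/mol barrier at ωB97M-V/def2-TZVP//B3LYP-D3(BJ)/def2-SVP in the gas phase, in free energy (harmonic, 1 atm), above the separated molecules. The treatment of low modes after Grimme places the entropy of each vibration between that of a harmonic oscillator and that of a free rotor, the closer to the rotor the softer the vibration, while zero-point energy and enthalpy stay harmonic. That treatment yields a 23.5 kcal/mol barrier at ωB97M-V/def2-TZVP//B3LYP-D3(BJ)/def2-SVP in the gas phase, in free energy (low modes after Grimme, 1 atm), above the separated molecules. The standard state comes next, and the harmonic count stands at a 21.1 kcal/mol barrier at ωB97M-V/def2-TZVP//B3LYP-D3(BJ)/def2-SVP in the gas phase, in free energy (harmonic, 1 M), above the separated molecules. Its counterpart is a 21.6 kcal/mol barrier at ωB97M-V/def2-TZVP//B3LYP-D3(BJ)/def2-SVP in the gas phase, in free energy (low modes after Grimme, 1 M), above the separated molecules.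

The count can also start from the complex that the two partners form. From that zero the climb is a 13.7 kcal/mol barrier at ωB97M-V/def2-TZVP//B3LYP-D3(BJ)/def2-SVP in the gas phase, in electronic energy, above the complex of the two partners. The same zero gives a 17.7 kcal/mol barrier at ωB97M-V/def2-TZVP//B3LYP-D3(BJ)/def2-SVP in the gas phase, in free energy (harmonic, 1 M), above the complex of the two partners. Counted from the complex of the two partners the barrier in electronic energy at B3LYP-D3(BJ)/def2-SVP in the gas phase is 7.3 kcal/mol higher than counted from the separated molecules. Keep basis-set superposition in mind: with a double-zeta basis, partners that sit close use each other's basis functions, so the complex and the saddle point both come out a few kcal/mol too low relative to the separated molecules.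

The path ends with a reaction energy of -23.3 kcal/mol at ωB97M-V/def2-TZVP//B3LYP-D3(BJ)/def2-SVP in the gas phase, in electronic energy, between the minima at the two ends of the path. It also has a reaction energy of -17.3 kcal/mol at B3LYP-D3(BJ)/def2-SVP in the gas phase, in electronic energy, between the minima at the two ends of the path. The two sides show a reaction energy of -31.1 kcal/mol at ωB97M-V/def2-TZVP//B3LYP-D3(BJ)/def2-SVP in the gas phase, in electronic energy, between the separate, relaxed molecules of the two sides. The blind forecast of -32.0 kcal/mol for the reaction energy in electronic energy between the separate, relaxed molecules of the two sides at ωB97M-V/def2-TZVP//B3LYP-D3(BJ)/def2-SVP in the gas phase turned out 0.9 kcal/mol too low, which counts as a hit.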